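A: Two bonds change in `N1(c2c(SC)[c:6]([Cl:8])nc(N)n2)CCN(CC1)C.C[NH:3]C>>C1CN(CCN1c1nc(n[c:6](c1SC)[NH+:3](C)C)N)C.[Cl-:8]`: C6-N3 forms and C6-Cl8 breaks.

B: What do the drawn structures give us on each side?

A: In the substrate, C6 is a ring carbon that carries Cl8. N3 is the nitrogen of the dimethylamine, with two methyl groups and one hydrogen. In the product, N3 keeps those three neighbours, has C6 as a fourth and bears a positive charge, while Cl8 stands apart as chloride. Every other bond of the substrate stays as drawn.

A: In kind, the step is an attack by a neutral amine on a chlorine-bearing heteroaryl carbon.

B: How high is the saddle point between these pictures? Does the figure depend on the kind of energy? And from which zero is it counted?

A: For the numbers here, the measure is gas-phase electronic energy, from the isolated molecules, unless said otherwise. Energies and coordinates are those of a neural network potential, OrbMol v2.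

B: Then give me the bare figure.

A: The saddle point of this step gives a barrier that comes to 10.8 kcal/mol above the isolated molecules, in electronic energy. The path started from a single initial conformer.

B: What comes after bare electronic energy?

A: Next comes free energy, with low modes after Grimme.

B: What does that treatment do?

A: Each vibration's entropy lies between that of a harmonic oscillator and that of a free rotor, the softer the vibration, the closer to the rotor, while zero-point energy and enthalpy stay harmonic.

B: And the barrier in that kind of energy?

A: The barrier from the separated molecules climbs by 14.5 kcal/mol as free energy (298 K, 1 atm, low modes after Grimme) is used instead of electronic energy. The same saddle point then shows a barrier that comes to 25.3 kcal/mol above the separated molecules, in free energy.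

B: Both figures count from the separated molecules. Do two partners offer a second zero?

A: Yes. The calculation also has a barrier that comes to 17.3 kcal/mol above the two partners' complex, in electronic energy. Counting from the partners' complex instead of the separated molecules adds 6.5 kcal/mol to the electronic barrier.

B: And free energy on that second zero?

A: There the saddle point shows a barrier that comes to 20.1 kcal/mol above the complex of both partners, in free energy.

B: Where does the step go?

A: This step shows a -11.2 kcal/mol reaction energy between the two end minima, the products lying together as an ion pair (from the complex, not from the separate molecules), in electronic energy. The potential was trained to match ωB97M-V with def2-TZVPD. To match DFT on steps of this kind, the energy of the saddle point was lowered by three tenths of a kcal/mol.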